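The bonds to make and to break sit in this drawing, `CC[C:4](CC)=[C:5]=O.FC(F)(F)[C:6]#[CH:7]>>CC[C:4]1(CC)[C:5](=O)[C:6](C(F)(F)F)=[CH:7]1`: C4-C7 and C5-C6 have to be made, and none has to be broken outright. As drawn, from left to right, this step is a [2+2] cycloaddition of a ketene with an alkyne to a cyclobutenone. On the left stands the ketene `CC[C:4](=[C:5]=O)CC`, in which C4 carries two ethyl groups and is doubly bonded to C5, and C5 is doubly bonded to the oxygen. Its partner is the alkyne `[CH:7]#[C:6]C(F)(F)F`, in which C6 carries the trifluoromethyl group and C7 carries a hydrogen. On the right stands the cyclobutenone `CC[C:4]1(CC)[CH:7]=[C:6](C(F)(F)F)[C:5]1=O`, one molecule made from the two. The new bond C4-C7 joins the ethyl-bearing carbon of the ketene to the hydrogen-bearing carbon of the alkyne. The new bond C5-C6 joins the carbonyl carbon to the carbon with the trifluoromethyl group. C4-C5 drops to a single bond. C6-C7 is a triple bond in the alkyne and a double bond in the product. The four ring atoms are C4, C5, C6 and C7. In that ring C4 has four carbon neighbours and no hydrogen, and C5 is the carbonyl carbon, flanked by C4 and C6. Reaction energies are differences between the separate, relaxed molecules of the two sides; electronic energies in the gas phase are used throughout; the two levels differ in how the energy is computed, not in the structures: the geometries are those of B3LYP-D3(BJ)/def2-SVP. From M06-2X/def2-TZVP to ωB97M-V/def2-TZVP this step's reaction energy goes from -44.4 kcal/mol to -48.5 kcal/mol: the reaction energy shifts by -4.1 kcal/mol. Over 108 counted steps of this class, the median shift is -3.8 kcal/mol and eight of ten fall between -4.7 kcal/mol and -2.8 kcal/mol; among those counted, this step lies inside that span. For a further step of this class, its reaction energy at M06-2X/def2-TZVP less 3.8 kcal/mol stands for the one at ωB97M-V/def2-TZVP, give or take 1.0 kcal/mol (how far that span reaches from its median); the margin tells how well the one level can stand in for the other in this class, not how accurate either is. Worked on this step, -44.4 kcal/mol less 3.8 kcal/mol makes -48.2 kcal/mol; the value computed at ωB97M-V/def2-TZVP is -48.5 kcal/mol, 0.3 kcal/mol away, inside the margin; the rule aside, 4.1 kcal/mol separates the value at M06-2X/def2-TZVP from the value at ωB97M-V/def2-TZVP.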